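`C/[N+:3]([CH2-:9])=[CH:7]\C#N.C/[CH:6]=[CH:8]/[N+](=O)[O-]>>C[N:3]1[CH2:9][C@@H:6](C)[C@H:8]([N+](=O)[O-])[C@H:7]1C#N`

`C/[N+:3]([CH2-:9])=[CH:7]\C#N.C/[CH:6]=[CH:8]/C#N>>C[N:3]1[CH2:9][C@H:6](C)[C@@H:8](C#N)[C@@H:7]1C#N`

The two reactions shown share their class: either one, taken from left to right as drawn, is a 1,3-dipolar cycloaddition of an azomethine ylide to an alkene.

The nitro member and the cyano member differ in one group, the one on C8: a nitro group in the nitro member, a cyano group in the cyano member. On the left-hand side of each reaction stand two molecules. One is the same in both members, an azomethine ylide whose N3 carries a methyl group and is joined to the methylene end C9 and to C7, which bears a cyano group; N3 is drawn with a positive and C9 with a negative formal charge. The other is an alkene with a double bond between C6, which bears a methyl group, and C8. On the right-hand side of each reaction stands one molecule, a saturated five-membered ring with one nitrogen atom. In both members, the bonds C7-C8 and C9-C6 form, and these close the ring through N3. C8-C6 drops to a single bond. The double bond drawn between the ylide nitrogen and the carbon bearing the cyano group is single in the ring, and the two formal charges of the ylide are gone. No bond breaks. The changed group stands directly on C8 on both sides: on an alkene carbon on the left, and on the right on a ring carbon that has C7 and C6 as neighbours.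

Reaction energies are ranked with their signs, the more negative being the lower, and not ranked at 1.0 kcal/mol or less apart; neither kind of energy has structures of its own: structures and harmonic frequencies are those of B3LYP-D3(BJ)/def2-SVP; both reaction energies are defined alike: the difference between the separate, relaxed molecules of the two sides, with the left-hand side subtracted; only the kind of energy changes; level and medium stay B3LYP-D3(BJ)/def2-SVP and the gas phase; the conditions behind a free energy are an ideal gas at 1 atm for each molecule, and 298.15 K; both reactions join two molecules into one; the entropy lost with the free motion of two molecules enters only the free energy, with a plus sign.

The nitro member has a reaction energy of -56.0 kcal/mol in electronic energy, the cyano member one of -51.0 kcal/mol: a difference of 5.0 kcal/mol, and the nitro member lies lower.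

Taken in free energy, the reaction energy is -37.7 kcal/mol in the nitro member's case and -32.6 kcal/mol in the cyano member's; the difference comes to 5.1 kcal/mol, and the lower value belongs to the nitro member.

The difference, the cyano member's reaction energy less the nitro member's, is what a formal exchange would cost or give: the cyano member's reaction forwards together with the nitro member's backwards.

From electronic energy to free energy, +18.3 kcal/mol is the shift of the nitro member's reaction energy and +18.4 kcal/mol that of the cyano member's; the difference was +5.0 kcal/mol and becomes +5.1 kcal/mol: a change of 0.1 kcal/mol.

Within the class (381 counted pairs from 354 reactions), a reaction energy shifts by 18.6 kcal/mol in the median, a difference by 0.5 kcal/mol (sizes only); eight in ten differences change by 1.0 kcal/mol at most; for the 298 pairs that can be ranked in electronic energy, the ranking in free energy is the same in 278, reversed in none and too close to call in 20; this pair was itself counted.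

If the pair is a new one of this class, the difference in free energy can be put equal to the one in electronic energy, a rule that is off by 1.0 kcal/mol or less eight times out of ten; the lower member stays the lower in 278 of 298 pairs that can be ranked; the 0.5 kcal/mol of a difference compares with 18.6 kcal/mol for a reaction energy on its own: at least double; the 1.0 kcal/mol reflects how the differences scatter, not how accurate the harmonic treatment is.

This pair's own difference changes by 0.1 kcal/mol between the two settings, within the rule's 1.0 kcal/mol; the nitro member stays the lower member, in electronic energy and in free energy.

How often such an estimate holds was counted on some computed cases of the class; for further cases it may hold less often.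

With the geometries unchanged, a better level, ωB97M-V/def2-TZVP, gives electronic reaction energies of -63.6 kcal/mol for the nitro member and -60.0 kcal/mol for the cyano member.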